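`CC(=O)c1ccc([C@:1]2(C)[CH2:2][C:4](=O)[O:9]2)cc1`

Two groups stand on C1 of the reactant, a methyl group and a benzene ring that bears an acetyl group para to C1, and beside C1 in the lactone ring lie the methylene carbon C2 and the ring oxygen O9; the step is drawn as `CC(=O)c1ccc([C@:1]2(C)[CH2:2][C:4](=O)[O:9]2)cc1>>CC(=O)c1ccc([C:1](C)=[O:9])cc1.O=[C:4]=[CH2:2]`.

The step drawn here, read from left to right, is a [2+2] cycloreversion of a beta-lactone to a ketene and a carbonyl compound.

The left side is one molecule, with a four-membered ring of three carbons and one oxygen. The carbonyl carbon C4 of that ring carries an exocyclic oxygen and is bonded to C2 and O9. C1 is a stereocentre as drawn, with four different partners. The right side holds two molecules. One is a benzene ring with two acetyl groups para to each other, and the carbonyl of one of these groups is made up of C1 and O9. The other is the ketene, a chain of the methylene carbon C2, then C4, then the oxygen drawn on C4. Two bonds of the ring are gone on the product side: C2-C1 breaks and O9-C4 breaks. No pair of atoms that stands unbonded on the left is bonded on the right. What is new lies in two bonds that already join their atoms in the ring: C2-C4 rises to a double bond, and C1-O9 rises to a double bond. C1 ends with three partners, the methyl carbon, the ring carbon of the arene and O9, and the stereocentre of the reactant is gone. C4 ends with two partners, C2 and its oxygen, each joined to it by a double bond.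

Reaction energies are differences between the separate, relaxed molecules of the two sides; both levels are run on one set of geometries, from B3LYP-D3(BJ)/def2-SVP; electronic energies in the gas phase are used throughout. At B3LYP-D3(BJ)/def2-SVP this step's reaction energy is 25.9 kcal/mol; at ωB97M-V/def2-TZVP it is 27.3 kcal/mol: a shift of +1.4 kcal/mol. In this class, with 167 steps counted, shifts run from 0.0 kcal/mol to +1.8 kcal/mol in eight cases of ten, with a median of +1.3 kcal/mol; this step is among those counted and lies inside that span. On a further step of the class, the reaction energy at ωB97M-V/def2-TZVP is estimated as the one at B3LYP-D3(BJ)/def2-SVP plus 1.3 kcal/mol, allowing 1.3 kcal/mol, that span's farthest reach from its median; that margin is on the change of level alone. For this step the rule yields 25.9 kcal/mol plus 1.3 kcal/mol, that is 27.2 kcal/mol, where ωB97M-V/def2-TZVP gives 27.3 kcal/mol; the difference, 0.1 kcal/mol, is inside the margin.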